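`CC(=O)OC[C:6]1=[CH:5][C@H:8](C)[S:4](=O)(=O)[CH2:3]1`

Start with what hangs on the atoms that react. The reactant holds a five-membered ring. Walk round it and you meet S4, C3, C6, C5 and C8. S4 carries two oxygens and is bonded to both C3 and C8. C3 is a bare methylene. C8 carries a methyl group and one hydrogen, and it is a stereocentre. C6 bears the acetoxymethyl group, and C5, with its one hydrogen, is joined to C6 by the ring double bond.

Here is the step, with the reacting atoms labelled: `CC(=O)OC[C:6]1=[CH:5][C@H:8](C)[S:4](=O)(=O)[CH2:3]1>>CC(=O)OC[C:6](/[CH:5]=[CH:8]/C)=[CH2:3].O=[S:4]=O`.

The step drawn here, read from left to right, is a cheletropic loss of sulfur dioxide from a 3-sulfolene to a diene.

What must change in the drawing? C8-S4 breaks, and C3-S4 breaks. C8-C5 rises to a double bond, C6-C3 rises to a double bond, and C5-C6 drops to a single bond. On the right you find an open chain and the departed sulfur with its two oxygens. The chain keeps the acetoxymethyl group on C6, and C8 keeps its methyl group.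

What would you forecast from the drawing alone? A forecaster reasoned from these structures that both carbon-sulfur bonds would be cleaved in one event, so that the path should run through a single transition state with no intermediate. It reasoned that C8-S4 would break before C3-S4, because the methyl group on C8 should weaken that bond. The unsubstituted methylene at C3 should leave C3-S4 lagging behind.

And how high should the barrier be? The forecaster reasoned from the barrier of the parent ring, and it expected the methyl group on C8 to lower that value a little. The forecaster thought that the conjugated diene would also favour the forward direction.

Where on the path should the top lie? The forecaster argued that two fragments forming from one molecule would make the step endothermic, and it concluded that the transition state should stand in the middle of the path.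

Now walk the path yourself, from the reactant end. One convention holds for everything that comes: unless something else is named, an energy here is an electronic energy at B3LYP-D3(BJ)/def2-SVP in the gas phase, and a barrier is counted from the minimum at the reactant end of the path. By bond order is meant the Wiberg bond order in the IAO basis, by charge the IAO charge.

How many stages does the path have? The blind forecast that the path would run in one stage holds: the path has a single stage.

Keep your eyes on the two bonds to sulfur: 2% into the stretch of the path in which the bonds change, the electronic energy at B3LYP-D3(BJ)/def2-SVP in the gas phase stands at 3.4 kcal/mol above the minimum at the reactant end of the path; C8-S4 is 1.92 Å long (bond order 0.67), C3-S4 is 1.85 Å long (0.72).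

Next, go looking for the top of the climb. Where is it? The transition state lies at 51% of the stretch of the path in which the bonds change. The blind forecast that the transition state would be central holds: judged by how far the bond changes have come, the transition state is central.

How high is that saddle point? The calculation finds a 16.1 kcal/mol barrier in electronic energy above the minimum at the reactant end of the path at B3LYP-D3(BJ)/def2-SVP in the gas phase. Beside it stands a 30.8 kcal/mol barrier in electronic energy above the minimum at the reactant end of the path at ωB97M-V/def2-TZVP//B3LYP-D3(BJ)/def2-SVP in the gas phase. As for the height, the blind forecast of 29.0 kcal/mol for the barrier in electronic energy above the minimum at the reactant end of the path at B3LYP-D3(BJ)/def2-SVP in the gas phase was 12.9 kcal/mol too high.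

Do the two bonds to sulfur go together, or one after the other? Take each in turn. C8-S4 reaches half of its change at 44% of the stretch of the path in which the bonds change. C3-S4 reaches half of its change at 52% of that stretch. Turning to the sequence: the blind forecast that C8-S4 would change before C3-S4 along the path has the numbers leaning in its favour: they put C8-S4 ahead, though not by enough on every measure for a firm call.

Now cross to the far side of the saddle point and look at the same two bonds once more: 76% into the stretch of the path in which the bonds change, the electronic energy at B3LYP-D3(BJ)/def2-SVP in the gas phase stands at 10.2 kcal/mol above the minimum at the reactant end of the path; C8-S4 is 2.65 Å long (bond order 0.11), C3-S4 is 2.59 Å long (0.13). At 76% of that stretch the path is not yet at its end: the energy there lies 11.3 kcal/mol above the minimum at the product end of the path. The step as drawn has a reaction energy of -1.1 kcal/mol in electronic energy between the minima at the two ends of the path at B3LYP-D3(BJ)/def2-SVP in the gas phase. Oxidised sulfur needs a larger basis than def2-SVP. With the geometries unchanged, a better level, ωB97M-V/def2-TZVP, gives this step a reaction energy of +12.7 kcal/mol. In electronic energy the step is therefore uphill, not downhill.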